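The 3-fluorophenyl member: `CC(C)/[CH:7]=[S+:6]/[O-:4].Fc1cccc([CH:3]=[CH2:1])c1>>CC(C)[C@H:7]1[S:6][O:4][C@H:3](c2cccc(F)c2)[CH2:1]1`. The dimethylcarbamoyl member: `CC(C)/[CH:7]=[S+:6]/[O-:4].CN(C)C(=O)[CH:3]=[CH2:1]>>CC(C)[C@H:7]1[S:6][O:4][C@H:3](C(=O)N(C)C)[CH2:1]1`. As drawn, from left to right, either reaction is a 1,3-dipolar cycloaddition of a sulfine (a thiocarbonyl oxide) to an alkene.

What stays the same in both reactions is the sulfine and the way it joins the alkene. The sulfine is a chain of three atoms: C7 carries an isopropyl group and one hydrogen and is double-bonded to S6, which has a formal positive charge, and S6 carries O4, which has a formal negative charge. The alkene has a methylene end, C1, double-bonded to C3, and C3 carries one hydrogen and the group that differs. In both members two bonds form: C7-C1 and O4-C3. No bond breaks as drawn: C7-S6 drops to a single bond, and C1-C3 drops to a single bond.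

The one change from member to member is the group on C3, an atom of the new bond O4-C3. In the 3-fluorophenyl member that group is a benzene ring joined to C3 through one ring carbon, with fluorine at the meta position. In the dimethylcarbamoyl member it is a carbonyl carbon joined to C3, and that carbon also bears a nitrogen with two methyl groups.

Each product is a saturated five-membered ring with no formal charges, running C7, S6, O4, C3, C1 and back to C7. Sulfur and oxygen are neighbours in it, C1 is a methylene between C3 and C7, C7 carries the isopropyl group, and C3 carries the group named by the member.

Every barrier below is an electronic energy in the gas phase; the energies at both levels rest on the geometries optimised at B3LYP-D3(BJ)/def2-SVP; for either member a barrier is the height above the separated molecules; gaps of 1.0 kcal/mol or less are left uncalled. Each member's transition state is the exo one; the endo paths are not compared here. The barriers at M06-2X/def2-TZVP are 17.1 kcal/mol for the 3-fluorophenyl member and 12.9 kcal/mol for the dimethylcarbamoyl member; the dimethylcarbamoyl member's is the lower by 4.2 kcal/mol. At ωB97M-V/def2-TZVP one finds a barrier of 17.6 kcal/mol for the 3-fluorophenyl member and of 13.4 kcal/mol for the dimethylcarbamoyl member; between the two lies a gap of 4.2 kcal/mol, the dimethylcarbamoyl member being the lower. Between M06-2X/def2-TZVP and ωB97M-V/def2-TZVP the two barriers move by +0.5 kcal/mol (the 3-fluorophenyl member) and +0.5 kcal/mol (the dimethylcarbamoyl member): taken as the dimethylcarbamoyl member's barrier less the 3-fluorophenyl member's, the gap is -4.2 kcal/mol before the change and after, the same to the tenth. Among 481 counted pairs that 378 reactions of the class form, the sizes of the moves have these medians: 0.3 kcal/mol for a barrier, 0.2 kcal/mol for a gap; for eight of ten gaps the move is 0.4 kcal/mol or less; among the 337 pairs with a called gap at M06-2X/def2-TZVP the order is the same at ωB97M-V/def2-TZVP for 320, the other way round for none and too close to call for 17; the count takes in this pair too. Should a further pair of this class come up, what the gap is at M06-2X/def2-TZVP serves as the estimate at ωB97M-V/def2-TZVP, and eight of ten stay within 0.4 kcal/mol of that; the barriers themselves move somewhat further: 0.3 kcal/mol in the median against 0.2 kcal/mol, less than twice as far; how true either level is lies outside these numbers. The gap of this pair moves by 0.0 kcal/mol, which lies within the 0.4 kcal/mol that covers eight cases of ten; the pair's order holds: the dimethylcarbamoyl member has the lower barrier at M06-2X/def2-TZVP and at ωB97M-V/def2-TZVP.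

How often such an estimate holds was counted on some computed cases of the class; for further cases it may hold less often.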